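The question is which bonds change in the reaction `O=[C:2]=[CH:9]Br.C[C:7](F)=[C:6]=O>>C[C@@:7]1(F)[C:2](=O)[C@H:9](Br)[C:6]1=O` and how high the barrier of that step stands. C2 is the carbonyl carbon of the ketene `O=[C:2]=[CH:9]Br`: it has a double bond to oxygen and a double bond to C9. C9 carries one hydrogen and one bromine. C6 is the carbonyl carbon of the ketene `C[C:7](F)=[C:6]=O`: it has a double bond to oxygen and a double bond to C7. C7 carries a methyl group and a fluorine, and it has no hydrogen. Each reactant is therefore a chain of carbon, carbon and oxygen held by two double bonds, and the two chains carry different groups on the end carbon.

Now the product, `C[C@:7]1(F)[C:6](=O)[C@@H:9](Br)[C:2]1=O`. It has a four-membered ring of carbon atoms, with two ketone groups opposite each other. Going round this ring, the atoms run C7, C2, C9, C6 and back to C7. Each carbonyl carbon of one reactant is thus bonded to the end carbon of the other. Two bonds form in the same step: C9-C6 and C2-C7. C9-C2 drops to a single bond, and C7-C6 drops to a single bond. Both oxygens stay where they were, each in a double bond to C2 or C6. Bromine and hydrogen stay on C9, and the methyl group and fluorine stay on C7, so these two atoms end up as the ring carbons between the ketone groups. The drawing of the product fixes the configuration at C7 and at C9. The product holds every atom of both reactants, and none of the three structures bears a formal charge.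

Each number in a solvent rests on single points at the gas-phase geometries, in electronic energy at B3LYP-D3(BJ)/def2-SVP, and is set against the gas phase; the barrier is counted from the complex of the two partners; up to 0.5 kcal/mol counts as about the same. The calculation gives this step a barrier of 9.4 kcal/mol in the gas phase. With the conductor-like model, acetonitrile lowers the barrier by 3.3 kcal/mol; toluene lowers it by 1.8 kcal/mol. With SMD, acetonitrile lowers the barrier by 3.7 kcal/mol; toluene lowers it by 2.1 kcal/mol. For each solvent the two continuum models, the conductor-like one and SMD, give barriers within 0.5 kcal/mol of each other. The charges are IAO charges. The labelled atoms are C2, C6, C7 and C9, the four carbons of the two reactant chains: C9-C6 and C2-C7 form, C9-C2 drops to a single bond, and C7-C6 drops to a single bond. Signs aside, the labelled atoms bear 0.12 e less charge at the transition state than at the reactant end of the path. Of every 100 steps computed alike whose labelled atoms bear over 0.10 e less charge, signs aside, at the transition state, acetonitrile in the conductor-like model lowers the barrier in 31, leaves it about the same in 37 and raises it in 32: this step is one of the 31 with the lower barrier; in SMD acetonitrile lowers this step's barrier.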